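What can anyone see before any calculation, and what stays hidden? The drawing gives the atoms and the bonds that change; it gives no energy and no distance. The step as drawn is `CC/[N:8]=[CH:6]/[O:5][C:2](C)=O>>CC[N:8]([CH:6]=[O:5])[C:2](C)=O`.

As drawn, from left to right, this step is a Mumm rearrangement.

The acetyl group sits on O5 at the start, O5 is bound to C6, and C6 carries a double bond to N8, which bears the ethyl group. On the product side the acetyl group stands on N8. So N8-C2 forms and O5-C2 breaks, while C6-O5 rises to a double bond and C6-N8 drops to a single bond.

From that drawing alone, a forecaster has to reach three things: a barrier, two lengths at C2 and the look of the transition state. The forecaster pictured the lone pair of N8 adding to C2 and O5-C2 letting go in the same motion. The forecaster reasoned that a product with two carbonyl groups on nitrogen would be much more stable, so the transition state would need no strongly product-like shape. The forecaster judged that the lone pair would be a weak nucleophile and that the acetyl carbonyl would be deactivated by the oxygen next to it. The forecaster concluded that the barrier would be set by the balance of these opposing pulls. The forecaster expected C2 to stand roughly midway between N8 and O5, which would make the transition state central. The forecaster reasoned that N8-C2 would be the shorter of the two partial bonds because nitrogen should be the better donor.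

What has to be known first is the height of the climb, and for that a convention is needed: unless something else is named, an energy here is a free energy (low modes after Grimme, 1 atm) at ωB97M-V/def2-TZVP on geometries from B3LYP-D3(BJ)/def2-SVP in the gas phase, and a barrier is counted from the minimum at the reactant end of the path. The calculation gives a 20.8 kcal/mol barrier in free energy (low modes after Grimme, 1 atm) above the minimum at the reactant end of the path at ωB97M-V/def2-TZVP//B3LYP-D3(BJ)/def2-SVP in the gas phase. The blind forecast of 29.0 kcal/mol for the barrier in free energy (low modes after Grimme, 1 atm) above the minimum at the reactant end of the path at ωB97M-V/def2-TZVP//B3LYP-D3(BJ)/def2-SVP in the gas phase lies 8.2 kcal/mol over the calculated value.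

And how far apart do the two ends of the path lie? Here the answer is a -18.0 kcal/mol reaction energy in free energy (low modes after Grimme, 1 atm) between the minima at the two ends of the path at ωB97M-V/def2-TZVP//B3LYP-D3(BJ)/def2-SVP in the gas phase.

Is the structure at the top a genuine saddle point? The optimised geometry has a single imaginary frequency of 383i cm-1. What moves in that mode? Of the stretching of the two forming and breaking bonds in the imaginary mode, N8-C2 makes up 41%.

Now the distances at C2, each of which needs its own check. The new bond ends as N8-C2 measuring 1.42 Å at the product end of the path, and the saddle structure carries N8-C2 measuring 1.92 Å at the transition state. The forecast of 1.85 Å for N8-C2 is 0.07 Å shorter than the calculated value and counts as a hit.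

The other bond appears in the reactant as O5-C2 measuring 1.39 Å at the reactant end of the path, and next comes O5-C2 measuring 1.80 Å at the transition state. The forecast of 1.95 Å for O5-C2 is 0.15 Å longer than the calculated value and counts as a hit. But the guess that N8-C2 would be the shorter partial bond does not hold: at the transition state O5-C2 is the shorter.

Distances alone leave open how far the electrons have moved, so two further measures are needed. Charges are IAO charges and bond orders are Wiberg bond orders in the IAO basis, at B3LYP-D3(BJ)/def2-SVP.

What do the atoms around the migrating group carry? O5 shows -0.32 e on O5 at the reactant end of the path and then -0.43 e on O5 at the transition state. For N8 the computed values are -0.32 e on N8 at the reactant end of the path and -0.29 e on N8 at the transition state. At C2 itself the calculation has 0.53 e on C2 at the reactant end of the path and 0.50 e on C2 at the transition state.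

Which bond orders does the saddle structure hold? Around C2 they are a bond order of 0.41 for N8-C2 and a bond order of 0.45 for O5-C2. Around C6 the computed values are a bond order of 1.33 for C6-O5 and a bond order of 1.59 for C6-N8.

How far has each of the two bonds at C2 come on its way? N8-C2 has covered 38% of the way to its product bond order. O5-C2 has covered 54% of the way to its product bond order. On average the two forming and breaking bonds stand at 46% of their change in bond order. The blind forecast that the transition state would be central holds: the transition state is central.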